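The bonds that have to be made and broken are marked on the labelled atoms of the step: `CO[C:5]1([O:6]C)[O:7][CH:4]1N>>CO[C:5](=[O:7])[CH:4](N)[O:6]C`. Sorted by what happens to the bonds, this step stands with steps that start from one molecule, from two public data sets, recomputed at one level, in which likewise a carbon-oxygen bond forms, two carbon-oxygen bonds break and a carbon-oxygen single bond becomes a double bond. In the steps of one class the same bonds change and the same ones share an atom; the members have at most 10 non-hydrogen atoms.

C4-O6 forms, C4-O7 and C5-O6 break, and C5-O7 rises to a double bond. The reactant is an oxirane, a three-membered ring of C4, C5 and O7, in which O7 is bonded to both ring carbons and bears nothing else. C5 is bonded to three oxygen atoms: O7 in the ring, O6 of one methoxy group, and the oxygen of a second methoxy group. It bears no hydrogen. C4 is bonded to a single oxygen atom, O7, and bears an amino group and one hydrogen. At the saddle point the reacting atoms C4, O6, C5 and O7 form a ring of four atoms. The product is an open-chain ester with no ring. In it C5 bears O7 as its carbonyl oxygen and one methoxy group, and C4 bears the methoxy group of O6 beside its amino group and hydrogen.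

Measured from the minimum at the reactant end of the path, the two barriers share one level, B3LYP-D3(BJ)/def2-SVP in the gas phase, which also gave geometries and harmonic frequencies; in this class one molecule passes through the saddle point. A barrier with zero-point energy is the electronic barrier plus the change in the energy that vibrations retain at absolute zero. A correction of -1.5 kcal/mol leads from this step's barrier of 13.5 kcal/mol in electronic energy to 12.0 kcal/mol with zero-point energy. Four in five of 110 counted steps of the class show a correction from -3.4 kcal/mol to -1.6 kcal/mol, median -2.7 kcal/mol; this step's correction lies over that range. To estimate a further step of this class, take 2.7 kcal/mol off its electronic barrier and expect to be within 1.1 kcal/mol, as for at least four in five counted steps. Tried on this step: 13.5 kcal/mol with 2.7 kcal/mol taken off comes to 10.8 kcal/mol; the calculation gives 12.0 kcal/mol: 1.2 kcal/mol off, outside the margin.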